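In `C=[C:6]([CH:2]=O)/[C:1](N)=[CH:5]/O>>C=[C:6]=[C:1](N)[C@@H:5](O)[CH:2]=O` the bond to be made is C5-C2 and the bond to be broken is C6-C2. A class means here the same pattern of bonds that form, break or change their order, between the same elements; its members are steps of two public data sets, computed anew. The reactant is an open-chain diene with no formal charge, its four-carbon chain running from a methylene end through C6 and C1 to C5. C6 carries the methylene carbon by a double bond, C1 by a single bond, and the formyl group, whose carbon is C2. C2 bears one hydrogen and a doubly bonded oxygen. C1 carries the amino group and is doubly bonded to C5. C5 bears one hydrogen and the hydroxyl group, so the double bond between C1 and C5 has nitrogen on one end and oxygen on the other. C6 and C5 are both bonded to C1 and have no bond to each other, so the step carries the formyl group from one end of a three-carbon unit to the other. At the saddle point the reacting atoms C1, C2, C5 and C6 form a ring of four atoms. C1-C6 rises to a double bond and C1-C5 drops to a single bond. The formyl group itself stays intact, and no bond to hydrogen, nitrogen or oxygen changes. The product, an isomer of the reactant, is an allene: the methylene carbon, C6 and C1 are joined by two consecutive double bonds, with the amino group on C1, and C6 now bears no substituent. C5 is now a saturated carbon bearing hydrogen, hydroxyl, the formyl group and C1, four different groups, and is a stereocentre as drawn. Both barriers are electronic energies in the gas phase, counted from the minimum at the reactant end of the path, on geometries from B3LYP-D3(BJ)/def2-SVP. 59.1 kcal/mol at M06-2X/def2-TZVP, 58.2 kcal/mol at ωB97M-V/def2-TZVP: this step's barrier moves by -0.9 kcal/mol between the two. The class's own record, 808 steps computed alike: a median move of +0.4 kcal/mol, eight of ten from -1.1 kcal/mol to +2.2 kcal/mol: this step lies inside that span. A small median move, +0.4 kcal/mol: what counts on a next step of this class computed alike is the allowance, 1.8 kcal/mol around the barrier at M06-2X/def2-TZVP with the median added: it held in eight of ten or more of these steps. For this step too the sum came within the allowance: 59.5 kcal/mol, 1.3 kcal/mol from its barrier at ωB97M-V/def2-TZVP; taken as it is, the barrier at M06-2X/def2-TZVP misses that at ωB97M-V/def2-TZVP by 0.9 kcal/mol; this step is itself among the 808 steps counted.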